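`CS[CH:4]=[C:8]=O.C1CO[CH:1]=[CH:5]C1`

A methylthio group sits on C4 of the ketene and a ring oxygen on C1 of its partner, in the reaction drawn as `CS[CH:4]=[C:8]=O.C1CO[CH:1]=[CH:5]C1>>CS[C@@H:4]1[C:8](=O)[C@H:5]2CCCO[C@@H:1]12`. As drawn, from left to right, this step is a [2+2] cycloaddition of a ketene with an alkene to a cyclobutanone. In the ketene `CS[CH:4]=[C:8]=O`, C4 carries one hydrogen and the sulfur atom, whose second substituent is a methyl group. C8, the central carbon of the ketene, carries no hydrogen; its two double bonds run to C4 and to the oxygen. The alkene `C1CO[CH:1]=[CH:5]C1` is a six-membered ring of five carbons and one oxygen, with C5-C1 as its one double bond. C1 carries one hydrogen and is bonded directly to the ring oxygen. C5 carries one hydrogen and is bonded to a ring methylene group, and a chain of three methylene groups links C5 round to the ring oxygen. Two bonds form between the partners. C4-C1 joins the sulfur-bearing carbon of the ketene to the oxygen-bearing carbon of the alkene, and C8-C5 joins the central carbon of the ketene to the remaining alkene carbon. C4-C8 drops to a single bond, and C5-C1 drops to a single bond. The product `CS[C@@H:4]1[C:8](=O)[C@H:5]2CCCO[C@H:1]21` holds a new four-membered ring of C4, C8, C5 and C1, fused to the six-membered ring through C5-C1. In it, C8 is a ketone carbon, C4 bears the methylthio group and one hydrogen, and C1 and C5 each retain their hydrogen. Counted from the separated molecules: electronic energies, gas phase, geometries from B3LYP-D3(BJ)/def2-SVP throughout. +6.6 kcal/mol: by so much this step's barrier moves from B3LYP-D3(BJ)/def2-SVP, 11.6 kcal/mol, to ωB97M-V/def2-TZVP, 18.2 kcal/mol. That move has a median of +5.5 kcal/mol in its class (87 steps computed alike) and runs from +4.8 kcal/mol to +6.7 kcal/mol in eight of ten: this step lies inside that span. What to allow for on a next step of this class computed alike: 1.2 kcal/mol around the barrier at B3LYP-D3(BJ)/def2-SVP with the class's median added, as in eight of ten or more of these steps. For this step the sum is 17.1 kcal/mol and the barrier at ωB97M-V/def2-TZVP 18.2 kcal/mol: 1.1 kcal/mol apart, within the allowance; with nothing added the two barriers lie 6.6 kcal/mol apart; this step is one of the 87 steps counted.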